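`FC(F)(F)c1cccc([N:8]=[N+:5]=[N-:1])c1.C[C:3]#[C:6]Br`

Straight off the drawing: an aryl group sits on N8, a methyl group on C3 and a bromine on C6, in `FC(F)(F)c1cccc([N:8]=[N+:5]=[N-:1])c1.C[C:3]#[C:6]Br>>C[c:3]1[n:1][n:5][n:8](-c2cccc(C(F)(F)F)c2)[c:6]1Br`. As drawn, from left to right, this step is a 1,3-dipolar cycloaddition of an azide to an alkyne.

The azide `[N-:1]=[N+:5]=[N:8]c1cccc(C(F)(F)F)c1` is a chain of three nitrogens, N8, N5 and N1, bonded to a benzene ring through N8. As drawn, N5 carries the formal plus charge, N1 carries the formal minus charge, and N8 has no formal charge. The benzene ring has one further substituent, a trifluoromethyl group, meta to the azide: a single ring carbon stands between the two substituted carbons.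

The partner `C[C:3]#[C:6]Br` is an alkyne with a triple bond between C3 and C6. Its two ends differ, with methyl on C3 and bromine on C6, and neither alkyne carbon bears a hydrogen. The two ends of the azide differ as well, with N8 bearing the aryl group and N1 bearing nothing.

That makes the pairing worth writing down. Two bonds form: N8-C6 joins the aryl-bearing nitrogen to the bromine-bearing carbon, and N1-C3 joins the terminal nitrogen to the methyl-bearing carbon. The opposite pairing is absent from this step. N5 gains no bond to carbon. No atom leaves, and no bond is marked as breaking.

The product `C[c:3]1[n:1][n:5][n:8](-c2cccc(C(F)(F)F)c2)[c:6]1Br` has one new five-membered ring, made of three nitrogens and two carbons, and its drawing has no formal charges. In this ring, C6-C3 and N5-N1 are ring bonds, while C6 keeps its bromine, C3 its methyl and N8 its aryl group.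

On geometries from B3LYP-D3(BJ)/def2-SVP throughout: electronic energies in the gas phase, with barriers from the separated molecules. From B3LYP/def2-SVP to B3LYP-D3(BJ)/def2-SVP this step's barrier goes from 22.6 kcal/mol to 15.3 kcal/mol: by -7.3 kcal/mol. Among the 131 steps of its class computed alike the median move is -6.6 kcal/mol; between -8.0 kcal/mol and -5.2 kcal/mol lie eight of ten: this step lies inside that span. For a next step of this class computed alike: add the class's median to the barrier at B3LYP/def2-SVP and allow for 1.4 kcal/mol: in eight of ten or more of these steps the sum lay that near the barrier at B3LYP-D3(BJ)/def2-SVP. This step's own sum, 16.0 kcal/mol, misses its barrier at B3LYP-D3(BJ)/def2-SVP by 0.7 kcal/mol: within the allowance; with nothing added the two barriers lie 7.3 kcal/mol apart; this step is itself among the 131 steps counted.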